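`Fc1ccc([C:4]#[N+:1][O-:8])cc1.CCO[C:7]#[CH:2]`

Two bonds have to be made in this case, C4-C2 and O8-C7, and none has to be broken outright, as you can see in the reaction as drawn: `Fc1ccc([C:4]#[N+:1][O-:8])cc1.CCO[C:7]#[CH:2]>>CCO[c:7]1[o:8][n:1][c:4](-c2ccc(F)cc2)[cH:2]1`. Take the left-hand partner. Its chain runs from the fluorinated benzene ring through C4 to N1 and on to O8; C4-N1 is drawn as a triple bond, N1 carries a formal plus charge and O8 a formal minus charge. Now the right-hand partner. C7 bears the ethoxy group, C2 bears one hydrogen, and C2-C7 is drawn as a triple bond. Do you see how the ends meet? C4 has to bond to C2 and O8 has to bond to C7, so the chain of three atoms and the pair of two atoms close up. The product is a ring of five atoms, with nitrogen and oxygen side by side. Note where the substituents end up: the fluorinated benzene ring stays on C4, the ethoxy group stays on C7, and the hydrogen stays on C2. C4-N1 and C2-C7 are the bonds drawn triple on the left; in the ring on the right, neither is triple.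

As drawn, from left to right, this step is a 1,3-dipolar cycloaddition of a nitrile oxide to an alkyne.

Let us fix our terms for the path. The level is B3LYP-D3(BJ)/def2-SVP in the gas phase and the energies are given in electronic energy, unless something else is named; a barrier is counted from the complex of the two partners. By bond order is meant the Wiberg bond order in the IAO basis, by charge the IAO charge. The path runs in one stage.

Where on that path does the transition state lie? The transition state comes at 17% of the stretch of the path in which the bonds change. Look at the two forming bonds there, C4-C2 and O8-C7. 17% into the stretch of the path in which the bonds change, the electronic energy at B3LYP-D3(BJ)/def2-SVP in the gas phase stands at 14.7 kcal/mol above the complex of the two partners; C4-C2 is 2.16 Å long (bond order 0.28), O8-C7 is 2.72 Å long (0.12). For the height of this step, the calculation finds a 14.7 kcal/mol barrier in electronic energy above the complex of the two partners at B3LYP-D3(BJ)/def2-SVP in the gas phase. Beside that stands an 18.4 kcal/mol barrier in electronic energy above the complex of the two partners at ωB97M-V/def2-TZVP//B3LYP-D3(BJ)/def2-SVP in the gas phase.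

How far along is the transition state by bond order? The two forming bonds have made 17% of their change in bond order at the transition state, on average: by that measure (under 40% early, over 60% late) it is early; where it lies on the way, in per cent of the stretch, is another measure.

And do C4-C2 and O8-C7 change together, or one after the other? Along the path O8-C7 lags behind C4-C2. Give each new bond its own mark on the stretch. C4-C2 reaches half of its change at 32% of the stretch of the path in which the bonds change, and O8-C7 reaches half of its change at 65% of that stretch.

Now look once more at C4-C2 and O8-C7. 98% into the stretch of the path in which the bonds change, the electronic energy at B3LYP-D3(BJ)/def2-SVP in the gas phase stands at 73.4 kcal/mol below the complex of the two partners; C4-C2 is 1.45 Å long (bond order 1.19), O8-C7 is 1.47 Å long (1.01). The point at 98% of that stretch is not the path's end: its energy stands 9.8 kcal/mol above the minimum at the product end of the path. The calculation gives a -83.2 kcal/mol reaction energy in electronic energy between the minima at the two ends of the path at B3LYP-D3(BJ)/def2-SVP in the gas phase.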